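Take the structures as drawn: `C=C(Cl)CN1C[C@H](OC[C@@]23C[C@@H]4[C@H](C)CC[C@@H:1]4[C@@]4(C=O)C[C@@H]2C=C(C(C)C)[C@@]34C(=O)O)O[C@@H]2CCC[C@H]21.O=C1c2ccccc2C(=O)[N:3]1[O:8]>>C=C(Cl)CN1C[C@H](OC[C@@]23C[C@@H]4[C@H](C)CC[C:1]4[C@@]4(C=O)C[C@@H]2C=C(C(C)C)[C@@]34C(=O)O)O[C@@H]2CCC[C@H]21.O=C1c2ccccc2C(=O)[N:3]1[OH:8]`.

In the substrate, C1 is a ring carbon that carries H1. Its three carbon neighbours are a ring methylene, a ring-fusion carbon with one hydrogen, and a quaternary carbon bearing the formyl group. In the phthalimide oxyl, O8 sits on N3, and N3 is flanked by the two carbonyl groups of the imide ring. The benzene ring fused to that imide ring holds no reacting atom.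

Which bonds change? Comparing the two sides, C1-H1 breaks and H1-O8 forms. The product of the substrate is a carbon radical at C1, and O8 carries the former H1 as a hydroxyl group on N3. The carboxylic acid, the ring alkene and the chloroalkene arm on the ring nitrogen appear unchanged on both sides. In kind, the step is a hydrogen atom transfer to the phthalimide N-oxyl radical.

The drawing leaves two questions open: how long are C1-H1 and H1-O8 at the transition state, and how high does the barrier stand?

Take the lengths now. Is H1 nearer to C1 or to O8 at the saddle point? The optimised transition state has 1.24 Å for H1-O8 and 1.29 Å for C1-H1. For comparison, the calculation gives C1-H1 of length 1.09 Å at the reactant end and an H1-O8 distance of 0.98 Å at the product end of the path.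

Does the length of N3-O8, a bond drawn single on both sides, differ between the pictures? The phthalimide unit shows N3-O8 measuring 1.25 Å at the start of the path, an N3-O8 distance of 1.32 Å in the transition structure and an N3-O8 distance of 1.37 Å at the path's product end.

Now the energies. For these, the scale is gas-phase electronic energy, from the partners' complex. The source of both geometries and energies is OrbMol v2 (a neural network potential). The potential imitates ωB97M-V with def2-TZVPD. A small network taught on like steps at the potential's target DFT level adjusted the electronic energies and left the geometries unchanged.

How high is the step? The calculation shows an activation barrier of 20.4 kcal/mol. Just one starting conformer and arrangement of the partners was followed.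

And where do the products lie? The step closes with a 9.5 kcal/mol reaction energy from the first minimum to the last, where the products remain together as one complex. Zero-point energy is left out of the electronic energies, while a hydrogen moves in this step.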